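Question: for the step `[H]/N=[C:5](\N)[C:6](=C)/[N:1]=[N:4]\[H]>>[H]/N=[C:5](N)/[N+:1](=[N:4]/[H])[C-:6]=C`, how high is the barrier, and by how much does the number move when the level of theory changes while the structures stay as they were?

The bonds change within a ring of three reacting atoms at the saddle point, made up of C5, C6 and N1. In the reactant `[H]/N=[C:5](\N)[C:6](=C)/[N:1]=[N:4]\[H]`, C6 is the central carbon: it carries a terminal methylene group, the amidine carbon C5 and the nitrogen N1, and N1 is doubly bonded to N4, which bears a hydrogen. C5 has an amino group and an imine nitrogen of its own. In the product `[H]/N=[C:5](N)/[N+:1](=[N:4]/[H])[C-:6]=C`, C5 is attached to N1 and is no longer attached to C6. So the amidine group moves from carbon to the neighbouring nitrogen: C5-N1 forms and C5-C6 breaks. As drawn, N1 then has three neighbours and a formal positive charge, while C6 keeps only N1 and the methylene carbon and has a formal negative charge. The product is thus drawn with separated charges, the reactant with none.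

Two things are open. How high does the saddle point of this shift lie above the reactant? And where does the product lie relative to the reactant?

To fix the convention, energies are given in electronic energy at B3LYP-D3(BJ)/def2-SVP in the gas phase, unless something else is named, and a barrier is counted from the minimum at the reactant end of the path. With the geometry's own level the calculation finds a barrier in electronic energy above the minimum at the reactant end of the path at B3LYP-D3(BJ)/def2-SVP in the gas phase that comes to 76.4 kcal/mol. For the product end of the path it yields a 42.7 kcal/mol reaction energy in electronic energy between the minima at the two ends of the path at B3LYP-D3(BJ)/def2-SVP in the gas phase.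

Now the other levels, each taken as single points on the same set of optimised structures. Which number comes out when the dispersion term is left off? The result is a barrier in electronic energy above the minimum at the reactant end of the path at B3LYP/def2-SVP//B3LYP-D3(BJ)/def2-SVP in the gas phase that comes to 75.4 kcal/mol, and alongside it stands a 42.2 kcal/mol reaction energy in electronic energy between the minima at the two ends of the path at B3LYP/def2-SVP//B3LYP-D3(BJ)/def2-SVP in the gas phase.

Next come the two levels with the other basis set. The first of them has a barrier in electronic energy above the minimum at the reactant end of the path at M06-2X/def2-TZVP//B3LYP-D3(BJ)/def2-SVP in the gas phase that comes to 77.8 kcal/mol. As a shift, set against B3LYP-D3(BJ)/def2-SVP, M06-2X/def2-TZVP//B3LYP-D3(BJ)/def2-SVP raises the barrier, counted from the minimum at the reactant end of the path, by 1.4 kcal/mol, both in electronic energy in the gas phase. For the product this level has a 45.4 kcal/mol reaction energy in electronic energy between the minima at the two ends of the path at M06-2X/def2-TZVP//B3LYP-D3(BJ)/def2-SVP in the gas phase.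

The remaining level yields a barrier in electronic energy above the minimum at the reactant end of the path at ωB97M-V/def2-TZVP//B3LYP-D3(BJ)/def2-SVP in the gas phase that comes to 80.0 kcal/mol. Its value for the two ends of the path is a 46.8 kcal/mol reaction energy in electronic energy between the minima at the two ends of the path at ωB97M-V/def2-TZVP//B3LYP-D3(BJ)/def2-SVP in the gas phase. As for the shift of this barrier, set against B3LYP-D3(BJ)/def2-SVP, ωB97M-V/def2-TZVP//B3LYP-D3(BJ)/def2-SVP raises the barrier, counted from the minimum at the reactant end of the path, by 3.6 kcal/mol, both in electronic energy in the gas phase.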